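`FC(F)(F)c1cccc(S[C:9]([O:7][CH2:6][CH:4]=[CH2:1])=[S:3])c1`

Look at C9 in the reactant and you find three groups on one carbon: the doubly bonded sulfur S3, the oxygen O7 that carries an allyl chain, and a second sulfur that carries a benzene ring. That ring bears a trifluoromethyl group meta to its sulfur. Here is the reaction as drawn: `FC(F)(F)c1cccc(S[C:9]([O:7][CH2:6][CH:4]=[CH2:1])=[S:3])c1>>FC(F)(F)c1cccc(S[C:9](=[O:7])[S:3][CH2:1][CH:4]=[CH2:6])c1`. The step drawn here, read from left to right, is a concerted [3,3] rearrangement of an O-allylic thiono compound to the S-allylic thiolo compound.

What does the allyl chain hold? O7 is bonded to the methylene carbon C6, C6 to C4, which bears one hydrogen, and C4 is doubly bonded to the terminal methylene carbon C1. Where are the two ends that meet? You have S3 on one side and C1 on the other. Which bonds change? S3-C1 forms and O7-C6 breaks. C9-O7 rises to a double bond, and S3-C9 drops to a single bond. In the chain, C6-C4 rises to a double bond, and C4-C1 drops to a single bond.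

What is new in the product? C9 now bears a doubly bonded oxygen, S3 now holds the methylene carbon C1, and C6 is now the terminal methylene carbon of the chain. And at the saddle point? The reacting atoms S3, C9, O7, C6, C4 and C1 form a ring of six atoms, a boat.

The geometries come from B3LYP-D3(BJ)/def2-SVP; the barriers, electronic energies in the gas phase, count from the reactant at its lowest located minimum. From M06-2X/def2-TZVP to ωB97M-V/def2-TZVP this step's barrier goes from 30.1 kcal/mol to 29.1 kcal/mol: by -1.0 kcal/mol. Over 201 steps of the class, computed alike, that change has a median of -1.1 kcal/mol; its middle eight tenths run from -1.5 kcal/mol to -0.6 kcal/mol: this step lies inside that span. Take the barrier at M06-2X/def2-TZVP of a next step computed alike and add the median of its class; the barrier at ωB97M-V/def2-TZVP should lie within 0.5 kcal/mol of that: it held in eight of ten or more of these steps. This step's own barriers, 30.1 kcal/mol at M06-2X/def2-TZVP and 29.1 kcal/mol at ωB97M-V/def2-TZVP, differ by 1.0 kcal/mol; once the median is added the distance is 0.1 kcal/mol (the sum: 29.0 kcal/mol): within the allowance. The 201 steps counted include this step.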